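`CCC[C:7]#[N+:9][S-:2].FC(F)(F)[C:8]#[CH:4]>>CCC[c:7]1[n:9][s:2][cH:4][c:8]1C(F)(F)F`

`CCC[C:7]#[N+:9][S-:2].c1cc([C:8]#[CH:4])co1>>CCC[c:7]1[n:9][s:2][cH:4][c:8]1-c1ccoc1`

Taken from left to right as drawn, the one reaction is a 1,3-dipolar cycloaddition of a nitrile sulfide to an alkyne and so is the other.

In the trifluoromethyl member and the 3-furyl member alike, the left-hand side holds the same nitrile sulfide: a propyl group on C7, a triple bond C7-N9, and S2 on N9, with a formal positive charge on N9 and a formal negative charge on S2. Its partner in each is a terminal alkyne, with a triple bond C8-C4 and a hydrogen on C4. The right-hand side of each is one molecule with a five-membered ring. Around that ring run C7, N9, S2, C4 and C8, and the formal charges are gone. The right-hand side has two bonds that the left-hand side lacks, C7-C8 and S2-C4. No link between two atoms is gone: C7-N9 and C8-C4, triple on the left-hand side, are ring bonds on the right-hand side. The one group that changes from member to member is the substituent on C8, a trifluoromethyl group in the trifluoromethyl member and a 3-furyl group in the 3-furyl member. On both sides of each reaction it sits directly on C8, an atom whose bonds change. On the right-hand side C7 and C4 stand next to C8 in the ring, and S2 and N9 lie further off.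

Reaction energies are ranked with their signs, the more negative being the lower, and not ranked at 1.0 kcal/mol or less apart; both reaction energies are defined alike: the difference between the separate, relaxed molecules of the two sides, with the left-hand side subtracted; the same structures, those optimised in the gas phase, are used in both media; what is compared throughout is the electronic reaction energy at B3LYP-D3(BJ)/def2-SVP. In the gas phase, -88.0 kcal/mol is computed as the reaction energy of the trifluoromethyl member, -78.9 kcal/mol as that of the 3-furyl member; the difference comes to 9.1 kcal/mol, and the lower value belongs to the trifluoromethyl member. In a conductor-like polarizable continuum model of toluene the reaction energy of the trifluoromethyl member is -85.3 kcal/mol and that of the 3-furyl member -76.3 kcal/mol; the trifluoromethyl member's reaction energy is the lower of the two, by 9.0 kcal/mol. Run the 3-furyl member's reaction forwards and the trifluoromethyl member's backwards, on paper: the energy of that exchange is the 3-furyl member's reaction energy less the trifluoromethyl member's. Putting the conductor-like model of toluene in place of the gas phase shifts the trifluoromethyl member's reaction energy by +2.7 kcal/mol and the 3-furyl member's by +2.6 kcal/mol; that takes the difference from +9.1 kcal/mol to +9.0 kcal/mol: a change of 0.1 kcal/mol. From 281 reactions of this class 363 pairs were formed and counted: a reaction energy shifts by 1.8 kcal/mol in the median, a difference by 0.2 kcal/mol (sizes only); eight in ten differences change by 0.6 kcal/mol at most; a lower member can be named in the gas phase in 186 pairs: in the conductor-like model of toluene the same member is lower in 176, the other in none, and the call is too close in 10; this pair was itself counted. If a further pair from the class is to be judged, the difference in the conductor-like model of toluene can be put equal to the one in the gas phase, a rule that is off by 0.6 kcal/mol or less eight times out of ten; of the 186 ranked pairs the ranking survives in 176; the 0.2 kcal/mol of a difference compares with 1.8 kcal/mol for a reaction energy on its own: at least double; agreement between the two settings is counted; the accuracy of the continuum model is a separate matter. This pair's own difference changes by 0.1 kcal/mol between the two settings, within the rule's 0.6 kcal/mol; in the gas phase as in the conductor-like model of toluene, the lower reaction energy belongs to the trifluoromethyl member.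

How often such an estimate holds was counted on some computed cases of the class; for further cases it may hold less often.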